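Look at the groups that sit on the reacting atoms in this drawing: `[CH3:9][OH:6].N#Cc1ccc([C:1](C2CC2)=[O:7])cc1>>[CH2:9]=[O:6].N#Cc1ccc([C@H:1](C2CC2)[OH:7])cc1`. As drawn, from left to right, this step is an uncatalysed transfer of two hydrogens from an alcohol to a carbonyl group.

What is the alcohol here? It is methanol, `[CH3:9][OH:6]`: C9 carries three hydrogens, one of them named H9, and is bonded to O6, which carries H6. What is the carbonyl partner? It is the ketone `N#Cc1ccc([C:1](=[O:7])C2CC2)cc1`. Its carbonyl carbon C1 is double-bonded to O7 and carries two carbon groups. One is a cyclopropyl group, a three-membered ring of carbons joined to C1 through one ring carbon. The other is a benzene ring, which holds a cyano group at the position para to C1. C1 bears no hydrogen in the ketone.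

Which bonds have to change? Take the carbon side of the transfer: the H9-C9 bond breaks and the H9-C1 bond forms, so H9 passes from carbon to carbon. On the oxygen side, the O6-H6 bond breaks and the H6-O7 bond forms, so H6 passes from oxygen to oxygen. C9-O6 rises to a double bond, and C1-O7 drops to a single bond. The bonds of the cyclopropyl ring, the benzene ring and the cyano group stand outside these changes.

What do you hold at the end? One product is formaldehyde, `[CH2:9]=[O:6]`, in which C9 bears two hydrogens and a double bond to O6. The other is the secondary alcohol `N#Cc1ccc([C@@H:1]([OH:7])C2CC2)cc1`, in which C1 now bears the former H9 and a hydroxyl group made of O7 and the former H6, beside its two carbon groups. C1 is now a stereocentre, drawn here with one configuration.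

Counted from the separated molecules: electronic energies, gas phase, geometries from B3LYP-D3(BJ)/def2-SVP throughout. From B3LYP-D3(BJ)/def2-SVP to B3LYP-D3(BJ)/def2-TZVP this step's barrier goes from 25.0 kcal/mol to 30.4 kcal/mol: by +5.4 kcal/mol. Its class, 51 steps computed alike, has a median of +5.4 kcal/mol for that change, with eight of ten from +4.7 kcal/mol to +6.1 kcal/mol: this step lies inside that span. What to allow for on a next step of this class computed alike: 0.7 kcal/mol around the barrier at B3LYP-D3(BJ)/def2-SVP with the class's median added, as in eight of ten or more of these steps. On this step itself 25.0 kcal/mol with the median added gives 30.4 kcal/mol, 0.0 kcal/mol from the 30.4 kcal/mol at B3LYP-D3(BJ)/def2-TZVP: within that allowance; taken as it is, the barrier at B3LYP-D3(BJ)/def2-SVP misses that at B3LYP-D3(BJ)/def2-TZVP by 5.4 kcal/mol; this step is one of the 51 steps counted.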